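Notes to self: start at the reactant end of the path, with every bond still as drawn: `COC[C:3]1=[CH:2][CH2:1][S:8](=O)(=O)[C@H:6]1c1ccccc1>>COC/[C:3]([CH:2]=[CH2:1])=[CH:6]/c1ccccc1.O=[S:8]=O`. As drawn, from left to right, this step is a cheletropic loss of sulfur dioxide from a 3-sulfolene to a diene.

Take the reactant atom by atom. It is a five-membered ring of four carbons and one sulfur, running S8, C1, C2, C3, C6 and back to S8. The one double bond inside the ring is C2-C3. S8 carries two oxo oxygens, and its other two bonds go to the ring carbons C1 and C6. Those two carbons are different. C1 is a plain methylene group, bonded to S8 and C2. C6 carries one hydrogen and a phenyl ring directly, and it is the stereocentre of the molecule as drawn. C2 carries one hydrogen. C3 has no hydrogen: it carries a methoxymethyl group, attached through that group's methylene end, and it is the direct neighbour of C6. The phenyl group therefore stands on a carbon bonded to sulfur, and the methoxymethyl group stands next door to that carbon, on one end of the ring double bond.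

Now the bonds. Two bonds break, C1-S8 and C6-S8, and these are the only two links between S8 and the carbons. No new connection between atoms appears: the chain C1, C2, C3, C6 stays joined throughout, and no hydrogen moves. Within that chain, C1-C2 rises to a double bond, C3-C6 rises to a double bond, and C2-C3 drops to a single bond.

Two molecules come out. S8 leaves with both of its oxygens as sulfur dioxide, `O=S=O`. The four carbons remain as the open-chain diene `[CH2:1]=[CH:2]/[C:3](=[CH:6]\c1ccccc1)COC`. It ends in a methylene group at C1 and has the phenyl ring on C6 at the other end, with the methoxymethyl group on the inner carbon C3. C6 is no longer a stereocentre, since it is now a carbon of a double bond.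

How far have C1-S8 and C6-S8 come at the saddle point?

At B3LYP-D3(BJ)/def2-SVP in the gas phase: electronic energies, counted from the minimum at the reactant end of the path; a bond's progress is the share made of its change in Wiberg bond order between the path's two ends. The barrier comes to 17.2 kcal/mol, the reaction energy to +3.7 kcal/mol. At the saddle point C1-S8 measures 2.24 Å (bond order 0.39) and C6-S8 measures 2.48 Å (bond order 0.25). On the mean the two breaking bonds have come 57% of their way at the saddle point; the 408 steps of its class computed alike show a median of 54%, eight of ten between 50% and 58%: this step lies at the upper edge of that span, within a point of its end. Halved at the median of their reaction energies, +1.1 kcal/mol, these steps show a median of 54% at the saddle points of the half with the lower reaction energies and of 55% in the other half: within a point of each other: in this class the two halves do not part; this step is of the half with the higher reaction energies. Three classes, computed alike and ordered by their median reaction energies, each with that median and, behind it, the median of how far the bonds have come at its saddle points: a 1,3-dipolar cycloaddition of a nitrile sulfide to an alkyne, 205 steps: -75.4 kcal/mol, 18%; a [3,3]-sigmatropic rearrangement of an allylic imidate to an amide (the Overman type), 90 steps: -19.1 kcal/mol, 45%; this step's class, 408 steps: +1.1 kcal/mol, 54%. On a next step of this step's class allow for 4 points to either side of the class's median: eight of ten or more of its steps lie within that. On the same geometries the more reliable ωB97M-V/def2-TZVP gives this step a barrier of 33.8 kcal/mol and a reaction energy of +16.5 kcal/mol. At ωB97M-V/def2-TZVP the median reaction energy for this step's class would be about +14 kcal/mol in place of +1.1 kcal/mol. At ωB97M-V/def2-TZVP the median reaction energy for the 1,3-dipolar cycloaddition of a nitrile sulfide to an alkyne would be about -83 kcal/mol in place of -75.4 kcal/mol.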